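Start with what the forecaster had on the desk: the two structures, the list of bonds that change, the level, the medium and the question. It had no number from the calculation, no length, no energy, no frequency. Put yourself in the same seat for a moment. Here is the reaction as drawn: `C[C:6](C)([N:8]=[C:3]=N)[C:7](N)=O>>[H]/N=[C:3](\[N:8]=[C:6](C)C)[C:7](N)=O`.

What can you read off it? On the left, C6 is a quaternary carbon: it carries two methyl groups, the amide carbon C7 and the nitrogen N8. N8 is double-bonded to C3, the central carbon of the carbodiimide unit, and C3 is double-bonded to a terminal nitrogen that bears a hydrogen. On the right, C7 sits on C3, and C6 keeps only its two methyl groups and N8. C7-C6 breaks and C7-C3 forms, so the amide group moves from one end of the chain of C6, N8 and C3 to the other. C6-N8 rises to a double bond and C3-N8 drops to a single bond. At the transition state the reacting atoms C6, N8, C3 and C7 form a ring of four atoms.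

What would somebody reason from this alone? The forecaster pictured a concerted carbon migration, with C7 partly bonded to both ends at once. It reasoned that such a shift had no low-lying orbital pathway and had to rely on the polarity of the system. The forecaster thought the electrophilic carbon C3 would help, since the short tether kept it close to C7. It expected the amino group and the carbonyl on C7 to delocalize charge, and it expected the two methyl groups on C6 to stabilize positive character there. The forecaster argued that the four-center arrangement would cost something, since the carbonyl carbon would have to bend its substituents away from both partners. From that weighing the forecaster concluded with one figure for the barrier. Both the forming and the breaking bond should stand about midway, with C7-C6 the longer of the two. The forecaster reasoned that C6 was becoming trigonal and less demanding. The transition state as a whole should sit roughly midway between reactant and product.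

Now to the calculation. How high is the climb? The level is ωB97M-V/def2-TZVP//B3LYP-D3(BJ)/def2-SVP in the gas phase and the energies are given in electronic energy, unless something else is named; a barrier is counted from the minimum at the reactant end of the path. For this shift the calculation arrives at a barrier in electronic energy above the minimum at the reactant end of the path at ωB97M-V/def2-TZVP//B3LYP-D3(BJ)/def2-SVP in the gas phase that comes to 88.6 kcal/mol. The blind forecast of 37.0 kcal/mol for the barrier in electronic energy above the minimum at the reactant end of the path at ωB97M-V/def2-TZVP//B3LYP-D3(BJ)/def2-SVP in the gas phase came out 51.6 kcal/mol too low. Set beside that climb stands a -0.2 kcal/mol reaction energy in electronic energy between the minima at the two ends of the path at ωB97M-V/def2-TZVP//B3LYP-D3(BJ)/def2-SVP in the gas phase.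

What does the top of the climb look like? The optimised structure has a single imaginary frequency of 839i cm-1. Keep your eye on C7, the atom in transit. C7-C3 makes up 66% of the stretching of the two forming and breaking bonds in the imaginary mode, and C7-C6 makes up 34% of the stretching of the two forming and breaking bonds in the imaginary mode. Along the path the bonds change in one stage.

Next come the two lengths you were asked to watch. Begin with the forming bond. The optimised structures have C7-C3 measuring 1.54 Å at the product end of the path and C7-C3 measuring 1.99 Å at the transition state. The forecast of 1.95 Å for C7-C3 came out 0.04 Å too short, which counts as a hit. And the bond that is being lost? The calculation shows C7-C6 measuring 1.55 Å at the reactant end of the path and C7-C6 measuring 2.22 Å at the transition state. The forecast of 2.05 Å for C7-C6 came out 0.17 Å too short.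

How far have the bonds come? The bond orders are of Wiberg's kind, in the IAO basis and the charges are IAO charges, at B3LYP-D3(BJ)/def2-SVP. The two bonds at C7 stand with C7-C3 with a bond order of 0.40 at the transition state and C7-C6 with a bond order of 0.26. The two bonds at N8 come to C6-N8 with a bond order of 1.16 and C3-N8 with a bond order of 1.54. Charges are best read in pairs. The three carbons begin with 0.43 e on C7 at the reactant end of the path, 0.12 e on C6 and 0.33 e on C3. The same atoms then carry 0.29 e on C7 at the transition state, 0.30 e on C6 and 0.29 e on C3. C7-C3 has made 44% of its change in bond order, and C7-C6 has made 72% of its change in bond order. On average the two forming and breaking bonds stand at 58% of their change in bond order, and the calculation adds a synchronicity of 0.76 at the transition state.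

Where, then, does the top of the climb sit between the two ends? The blind forecast that the transition state would be central holds: the saddle point is central.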